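Look at the bonds in this step: `c1(C(=O)N2C/C(C(/C(=C/c3ccc(O)c(c3)CC=C)C2)=O)=C\c2c[c:4]c(c(CC=C)c2)OC[CH:3]=[CH2:6])ccccc1>>[c:4]12c(c(cc(/C=C3/C(=O)/C(CN(C3)C(=O)c3ccccc3)=C/c3ccc(c(CC=C)c3)O)c1)CC=C)OC[CH:3][CH2:6]2`. C6-C4 is the one bond drawn as forming, none is drawn as breaking, and C6-C3 becomes single. The reaction is a six-membered ring closure by an aryl radical onto an allyl group.

What sits on the reacting atoms? C4 is the ring carbon that carries the radical, and it stands next to the ring carbon bearing the oxygen. That oxygen holds a methylene group, the methylene group holds C3, and C3 is doubly bonded to the terminal carbon C6. On the other side of the oxygen-bearing carbon you find an allyl group, which the drawn change leaves untouched. In the product, the new ring runs from C4 through C6, C3, the methylene group, the oxygen and the oxygen-bearing ring carbon, and the radical sits on C3.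

What does the double bond measure in the reactant? You find C6-C3 of length 1.32 Å in the path's first minimum. And how do the two bonds look at the transition state? The calculation yields C6-C4 at 2.32 Å in the transition state, with C6-C3 at 1.34 Å at the saddle point. What about the product? There you see a C6-C4 distance of 1.51 Å at the end of the path, beside a C6-C3 separation of 1.48 Å at the path's end.

Now to the energies: values are gas-phase free energy (Grimme's treatment of low modes, at 298 K and 1 atm), counted from the minimum at the start of the path. Both energies and geometries were obtained with OrbMol v2, a neural network potential. How high is the climb? This step has an 8.1 kcal/mol barrier. And where does it come out? The calculation places it at a reaction energy of -36.7 kcal/mol between the path's two minima. A single initial conformer underlies the barrier. The potential mimics ωB97M-V with def2-TZVPD.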